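`Fc1cc(F)cc([C:3]#[N+:6][N-:8][C:4](c2ccccc2)=[O:1])c1`

Reading the drawing as a bench chemist, start at the two carbons that matter. C3 carries a phenyl ring with two fluorines, one on each meta position, and C4 carries a plain phenyl ring. The drawn reaction is `Fc1cc(F)cc([C:3]#[N+:6][N-:8][C:4](c2ccccc2)=[O:1])c1>>Fc1cc(F)cc(-[c:3]2[o:1][c:4](-c3ccccc3)[n:8][n:6]2)c1`. The step drawn here, read from left to right, is a ring closure of an N-acyl nitrile imine to a 1,3,4-oxadiazole.

The reactant is an open chain. C3 is triply bonded to N6, which bears a formal plus charge. N6 is bonded to N8, which bears a formal minus charge, and N8 is bonded to C4. C4 is a carbonyl carbon, with O1 as its oxygen, so the chain ends in an amide-like unit with a negative nitrogen beside the carbonyl.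

The product is an isomer of the reactant, with no formal charges. It has a five-membered ring made of two carbons, two nitrogens and one oxygen, with an aryl group on each ring carbon.

The one new bond is C3-O1: the carbonyl oxygen O1 reaches the far end of the chain and bonds to C3, so the ring closes. C3 now has three neighbours where it had two. In the product as written with localised bonds, C4-O1 drops to a single bond and N8-C4 rises to a double bond. C3-N6 goes from a triple bond to a double bond.

The structures are the gas-phase ones throughout, and a solvent model is laid on them in single-point calculations; barriers are told in electronic energy, at B3LYP-D3(BJ)/def2-SVP; a barrier is counted from the reactant at its lowest located minimum. In the gas phase this step's barrier is 6.3 kcal/mol; in a conductor-like polarizable continuum model of toluene it is 7.2 kcal/mol; that makes a shift of +0.9 kcal/mol. Taking the 134 counted steps of the class together, the median shift of the barrier is +0.8 kcal/mol; eight of ten lie between +0.3 kcal/mol and +1.0 kcal/mol; this step belongs to those counted and lies within that span. With a further step of the class in view, to get the barrier in the conductor-like model of toluene, add 0.8 kcal/mol to the one in the gas phase, the margin being 0.5 kcal/mol, the span's greatest distance from the median; the margin speaks of the shift alone and leaves open whether the continuum model is right; with 0.5 kcal/mol of margin on 0.8 kcal/mol, eight cases of ten share the sign of the shift, while its size runs from +0.3 kcal/mol to +1.0 kcal/mol. With this step's own numbers the rule reads 6.3 kcal/mol plus 0.8 kcal/mol, or 7.1 kcal/mol; the calculation in the conductor-like model of toluene gives 7.2 kcal/mol, so that 0.1 kcal/mol lies between the two, inside the margin; the barrier in the gas phase, left as it is, lies 0.9 kcal/mol from the value computed in the conductor-like model of toluene.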